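`COC(=O)[C:6]([C:1](C)=[CH2:9])=[CH2:8].c1coc([CH:7]=[O:4])n1`

The question is what happens to the barrier and the transition state of this ring closure when the oxazol-2-yl group on C7 is replaced by a difluoromethyl group.

The oxazol-2-yl member runs as `COC(=O)[C:6]([C:1](C)=[CH2:9])=[CH2:8].c1coc([CH:7]=[O:4])n1>>COC(=O)[C:6]1=[C:1](C)[CH2:9][C@H:7](c2ncco2)[O:4][CH2:8]1`, and the difluoromethyl member as `COC(=O)[C:6]([C:1](C)=[CH2:9])=[CH2:8].FC(F)[CH:7]=[O:4]>>COC(=O)[C:6]1=[C:1](C)[CH2:9][C@@H:7](C(F)F)[O:4][CH2:8]1`. The diene `[CH2:9]=[C:1](C)[C:6](=[CH2:8])C(=O)OC` is the same in both. Its terminus C9 stands next to C1, which carries the methyl group, and its terminus C8 stands next to C6, which carries the ester group. The partner is an aldehyde, `[O:4]=[CH:7]c1ncco1` in one member and `[O:4]=[CH:7]C(F)F` in the other. The changed group sits directly on C7, the carbonyl carbon, an atom that takes up a new bond. C9-C7 forms and C8-O4 forms, while C7-O4 drops to a single bond. C1-C6 rises to a double bond, and C9-C1 and C6-C8 drop to single bonds.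

The forecaster reasoned that the difluoromethyl group would pull electron density from C7 through the single bonds alone. It reasoned that this would leave the aldehyde carbon very electrophilic. The forecaster expected the oxazol-2-yl ring to be conjugated with the carbonyl group and to stabilise the aldehyde before reaction. The forecaster concluded that the difluoromethyl member would have the lower barrier, and it guessed the size of the gap as well.

The setting, unless another is named: electronic energy, ωB97M-V/def2-TZVP//B3LYP-D3(BJ)/def2-SVP, the gas phase, with a barrier measured from the separated molecules. The blind forecast that the difluoromethyl member would have the lower barrier holds: the barrier in electronic energy above the separated molecules at ωB97M-V/def2-TZVP//B3LYP-D3(BJ)/def2-SVP in the gas phase for the oxazol-2-yl member, 16.4 kcal/mol, is higher than that for the difluoromethyl member, 14.5 kcal/mol. On the size of the gap, the blind forecast of 2.0 kcal/mol for the gap by which the difluoromethyl member would lie below the other, both barriers taken in electronic energy above the separated molecules at ωB97M-V/def2-TZVP//B3LYP-D3(BJ)/def2-SVP in the gas phase, came out 0.1 kcal/mol too large, which counts as a hit. In the calculation, the barrier in electronic energy above the separated molecules at ωB97M-V/def2-TZVP//B3LYP-D3(BJ)/def2-SVP in the gas phase of the oxazol-2-yl member lies 1.9 kcal/mol above that of the difluoromethyl member.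

How do the two transition states look, bond by bond? The bond to ask about now is C9-C7, the new bond on the atom that carries the changed group. C9-C7 at the transition state of the oxazol-2-yl member, 2.13 Å, is longer than that bond at the transition state of the difluoromethyl member, 2.08 Å. C8-O4 is the other new bond, on the oxygen of the same carbonyl group. C8-O4 at the transition state of the difluoromethyl member, 2.08 Å, is longer than that bond at the transition state of the oxazol-2-yl member, 1.95 Å.

For the progress of the bonds, by bond order is meant the Wiberg bond order in the IAO basis, at B3LYP-D3(BJ)/def2-SVP. The mean share of their change in bond order that the two forming bonds have made at the transition state of the difluoromethyl member, 37%, and that at the transition state of the oxazol-2-yl member, 41%, are about the same. How evenly do the two bonds change? At the transition state of the oxazol-2-yl member, C8-O4 and C9-C7 are about equally far along. The synchronicity at the transition state of the difluoromethyl member, 0.85, is smaller than that at the transition state of the oxazol-2-yl member, 0.99. Where does each transition state stand on the path? The transition state of the difluoromethyl member is early, and the transition state of the oxazol-2-yl member is central.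

The step ends at the six-membered rings `COC(=O)C1=C(C)C[C@H](c2ncco2)OC1` and `COC(=O)C1=C(C)C[C@@H](C(F)F)OC1`. The reaction energy in electronic energy between the separate, relaxed molecules of the two sides at ωB97M-V/def2-TZVP//B3LYP-D3(BJ)/def2-SVP in the gas phase for the difluoromethyl member, -38.4 kcal/mol, is lower than that for the oxazol-2-yl member, -33.2 kcal/mol.

Does the C8-O4 distance at the transition state go along with the barrier here?

In this pair the lower barrier in electronic energy above the separated molecules at ωB97M-V/def2-TZVP//B3LYP-D3(BJ)/def2-SVP in the gas phase goes with the longer C8-O4 distance at the transition state.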